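`C[c:7]1[n:5][n:1][n:2](-c2ccccc2[N+](=O)[O-])[n:8]1>>C[C:7]#[N+:8][N-:2]c1ccccc1[N+](=O)[O-].[N:5]#[N:1]`

`CC(=O)Oc1ccccc1-[n:2]1[n:1][n:5][c:7](C)[n:8]1>>CC(=O)Oc1ccccc1[N-:2][N+:8]#[C:7]C.[N:1]#[N:5]`

As drawn, from left to right, either reaction is a loss of dinitrogen from a 2-substituted tetrazole to a nitrile imine.

The nitro member and the acetoxy member share one core: a tetrazole ring of five atoms, four of them nitrogen and one carbon. Around this ring the atoms run C7, N5, N1, N2, N8 and back to C7, with a methyl group on C7 and a benzene ring on N2. Two bonds break in both reactions, C7-N5 and N2-N1, and no bond forms between atoms that were previously unconnected. N1 and N5, already bonded to each other in the ring, leave as dinitrogen, drawn with N1-N5 as a triple bond. C7, N8 and N2 remain connected as an open chain, the nitrile imine, which carries the methyl group on C7 and the benzene ring on N2. In this product C7-N8 is drawn as a triple bond, with a formal positive charge on N8 and a formal negative charge on N2. The one group that differs stands on the benzene ring: a nitro group in the nitro member, and in the acetoxy member an acetoxy group bound through its ester oxygen. In each molecule it occupies the position ortho to the ring carbon bearing N2. It therefore stands on no reacting atom and on no atom next to one: two ring carbons lie between the group and N2, an atom that loses a bond. The group itself is untouched and keeps its ortho position in the nitrile imine.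

One set of geometries, from the gas phase, serves both media; electronic energy and the level B3LYP-D3(BJ)/def2-SVP hold for every barrier here; gaps of 1.0 kcal/mol or less are left uncalled; the two barriers have one kind of zero: the reactant at its lowest located minimum. For the nitro member the barrier in the gas phase is 33.7 kcal/mol, for the acetoxy member it is 38.0 kcal/mol, a gap of 4.3 kcal/mol with the nitro member as the lower. The barriers in a conductor-like polarizable continuum model of toluene are 35.0 kcal/mol for the nitro member and 37.7 kcal/mol for the acetoxy member; between the two lies a gap of 2.7 kcal/mol, the nitro member being the lower. The barriers move by +1.3 kcal/mol for the nitro member and by -0.3 kcal/mol for the acetoxy member between the gas phase and the conductor-like model of toluene: the gap (the acetoxy member's barrier less the nitro member's) goes from +4.3 kcal/mol to +2.7 kcal/mol and so moves by 1.6 kcal/mol. Taking the counted pairs of the class together, 46 pairs of 46 reactions, a single barrier moves by a median of 1.7 kcal/mol, the gap of a pair by a median of 0.2 kcal/mol, signs left aside; eight of ten gaps keep within 0.7 kcal/mol; of the 30 pairs whose gap is called in the gas phase, the order is kept in the conductor-like model of toluene by 27, turned round by none and too close to call for 3; this pair is among those counted. As for a further pair of this class, the gap in the gas phase carries over to the conductor-like model of toluene as it is, within 0.7 kcal/mol in eight cases of ten; a barrier by itself moves by 1.7 kcal/mol in the median, at least twice as far as a gap (0.2 kcal/mol); these numbers leave aside how near the continuum model comes to the truth. With 1.6 kcal/mol, the move of this pair's gap lies beyond the 0.7 kcal/mol that eight of ten keep; the pair's order holds: the nitro member has the lower barrier in the gas phase and in the conductor-like model of toluene.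

How often such an estimate holds was counted on some computed cases of the class; for further cases it may hold less often.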